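Which groups sit at the reacting atoms of `[CH:1]#[N+:4][CH2-:3].CN(c1ccccc1)[C:7]#[N:8]>>CN(c1ccccc1)[C:7]1=[N:8][CH2:3][N:4]=[CH:1]1`? On the left, `[CH:1]#[N+:4][CH2-:3]` has C1 carrying one hydrogen and triply bonded to N4, which bears a positive formal charge. C3, on the other side of N4, is a methylene end with a negative formal charge. In `CN([C:7]#[N:8])c1ccccc1` the cyano group, C7 and N8, stands on an amine nitrogen that also bears a methyl group and a phenyl ring.

What kind of step joins these two molecules?

The step drawn here, read from left to right, is a 1,3-dipolar cycloaddition of a nitrile ylide to a nitrile.

What stands on the right? The product `CN([C:7]1=[N:8][CH2:3][N:4]=[CH:1]1)c1ccccc1` is one neutral molecule, a five-membered ring of three carbons and two nitrogens. The amine nitrogen, with its methyl group and phenyl ring, is attached at the ring carbon C7.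

Which bonds are new? C1-C7 forms and joins the hydrogen-bearing carbon of the ylide to the cyano carbon. C3-N8 forms and joins the methylene end to the cyano nitrogen.

Which bonds are gone? As drawn, none breaks outright. C7-N8 is triple on the left and double on the right, the triple bond at N4 is likewise drawn double in the ring, and both formal charges are gone.

All energies are electronic energies in the gas phase; a reaction energy is the difference between the separate, relaxed molecules of the two sides; both levels are run on one set of geometries, from B3LYP-D3(BJ)/def2-SVP.

From B3LYP-D3(BJ)/def2-SVP to B3LYP-D3(BJ)/def2-TZVP this step's reaction energy goes from -68.6 kcal/mol to -62.9 kcal/mol; that is a shift of +5.7 kcal/mol.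

Among the 39 steps counted for this class, the shift has a median of +6.0 kcal/mol, eight of ten from +5.2 kcal/mol to +6.6 kcal/mol; this step is among those counted and lies inside that span.

For a further step of this class, the class's rule gives its reaction energy at B3LYP-D3(BJ)/def2-TZVP as the one at B3LYP-D3(BJ)/def2-SVP plus 6.0 kcal/mol; the margin is 0.8 kcal/mol (how far the span above reaches from its median); such a margin covers the move from one level to the other and says nothing of the error left at the second.

Worked on this step, -68.6 kcal/mol plus 6.0 kcal/mol makes -62.6 kcal/mol, where B3LYP-D3(BJ)/def2-TZVP gives -62.9 kcal/mol; 0.3 kcal/mol apart, inside the margin. On the same geometries the more reliable ωB97M-V/def2-TZVP gives this step a reaction energy of -71.5 kcal/mol.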